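Take `CC(C)[C:9]#[N+:2][O-:4].C[C:7]#[C:3]C(F)(F)F>>CC(C)[c:9]1[n:2][o:4][c:7](C)[c:3]1C(F)(F)F`: two bonds have to be made, C9-C3 and O4-C7. Does anything have to break? As drawn, nothing is lost outright: C9-N2 and C3-C7, both triple in the reactants, stand as ring bonds in the product. That product ring has five atoms, C9, N2, O4, C7 and C3, with an isopropyl group on C9, a methyl group on C7 and a trifluoromethyl group on C3. The step drawn here, read from left to right, is a 1,3-dipolar cycloaddition of a nitrile oxide to an alkyne.

A sceptic asks first where any number for this step comes from. The saddle point and the minima on both sides were optimised at B3LYP-D3(BJ)/def2-SVP, and every other level is a single point on those geometries. How high is the barrier on those structures? How far does the number differ from level to level? Unless something else is named, barriers are counted from the separated molecules and given in electronic energy, in the gas phase, at B3LYP-D3(BJ)/def2-SVP. The geometry's own level yields a barrier of 5.6 kcal/mol at B3LYP-D3(BJ)/def2-SVP in the gas phase, in electronic energy, above the separated molecules. Hold the structures fixed and put the same question to the next level: the calculation returns a barrier of 12.6 kcal/mol at B3LYP/def2-SVP//B3LYP-D3(BJ)/def2-SVP in the gas phase, in electronic energy, above the separated molecules. What happens with a change of basis set? One single point brings a barrier of 4.0 kcal/mol at B3LYP-D3(BJ)/6-31G(d)//B3LYP-D3(BJ)/def2-SVP in the gas phase, in electronic energy, above the separated molecules. Another brings a barrier of 9.8 kcal/mol at B3LYP-D3(BJ)/def2-TZVP//B3LYP-D3(BJ)/def2-SVP in the gas phase, in electronic energy, above the separated molecules. Two levels remain to be checked. One of them has a barrier of 8.8 kcal/mol at M06-2X/6-31G(d)//B3LYP-D3(BJ)/def2-SVP in the gas phase, in electronic energy, above the separated molecules. The remaining one has a barrier of 6.2 kcal/mol at PBE0-D3(BJ)/def2-SVP//B3LYP-D3(BJ)/def2-SVP in the gas phase, in electronic energy, above the separated molecules.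

What of the reaction energy, taken in the same sequence? The geometry's own level comes to a -85.9 kcal/mol reaction energy at B3LYP-D3(BJ)/def2-SVP in the gas phase, in electronic energy, between the separate, relaxed molecules of the two sides. Next stands a -78.2 kcal/mol reaction energy at B3LYP/def2-SVP//B3LYP-D3(BJ)/def2-SVP in the gas phase, in electronic energy, between the separate, relaxed molecules of the two sides. The two changes of basis set bring a -89.2 kcal/mol reaction energy at B3LYP-D3(BJ)/6-31G(d)//B3LYP-D3(BJ)/def2-SVP in the gas phase, in electronic energy, between the separate, relaxed molecules of the two sides and a -77.9 kcal/mol reaction energy at B3LYP-D3(BJ)/def2-TZVP//B3LYP-D3(BJ)/def2-SVP in the gas phase, in electronic energy, between the separate, relaxed molecules of the two sides. The calculation then has a -92.7 kcal/mol reaction energy at M06-2X/6-31G(d)//B3LYP-D3(BJ)/def2-SVP in the gas phase, in electronic energy, between the separate, relaxed molecules of the two sides. The sequence closes with a -93.1 kcal/mol reaction energy at PBE0-D3(BJ)/def2-SVP//B3LYP-D3(BJ)/def2-SVP in the gas phase, in electronic energy, between the separate, relaxed molecules of the two sides.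

One question is still open: how far does each barrier lie from the one at the geometry's own level? Begin where the barriers began: set against B3LYP-D3(BJ)/def2-SVP, B3LYP/def2-SVP//B3LYP-D3(BJ)/def2-SVP raises the barrier, counted from the separated molecules, by 7.0 kcal/mol; both barriers are in electronic energy in the gas phase. The two changes of basis set come next. Set against B3LYP-D3(BJ)/def2-SVP, B3LYP-D3(BJ)/6-31G(d)//B3LYP-D3(BJ)/def2-SVP lowers the barrier, counted from the separated molecules, by 1.6 kcal/mol; both barriers are in electronic energy in the gas phase. Set against B3LYP-D3(BJ)/def2-SVP, B3LYP-D3(BJ)/def2-TZVP//B3LYP-D3(BJ)/def2-SVP raises the barrier, counted from the separated molecules, by 4.2 kcal/mol; both barriers are in electronic energy in the gas phase. Two levels are left to ask about. Set against B3LYP-D3(BJ)/def2-SVP, M06-2X/6-31G(d)//B3LYP-D3(BJ)/def2-SVP raises the barrier, counted from the separated molecules, by 3.2 kcal/mol; both barriers are in electronic energy in the gas phase. In the remaining case, set against B3LYP-D3(BJ)/def2-SVP, PBE0-D3(BJ)/def2-SVP//B3LYP-D3(BJ)/def2-SVP moves the barrier, counted from the separated molecules, by 0.6 kcal/mol: the two values count as about the same; both barriers are in electronic energy in the gas phase.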